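How high is the barrier for turning this amide about its carbon-nitrogen bond? Here is the molecule: `[O:7]=[C:4]([C@H:2]1C[C@@H]1c1cc(ccc1)F)[NH:1][c:5]1c(F)ccc[cH:3]1`. The moving part is C4-N1: C4 hangs from C2 of a cyclopropane ring, whose neighbouring carbon holds a fluorophenyl group, and N1 holds H1 and, through C5, a ring with an ortho fluorine. The step is a rotation about the bond from carbon to nitrogen of an N-aryl amide. Both rings stay attached throughout, and only the groups on N1 swing round that axis. The source of both energies and geometries is the neural network potential OrbMol v2.

The forecaster had a note on the starting form, the drawing and the kind of step, and no number. It read the start as the less favourable arrangement, with H1 beside O7 and the aryl ring on the same side as the cyclopropyl group, where the ring had to twist out of the amide plane. In the end form it pictured C5 beside O7, the ring lying nearly flat, an ortho ring hydrogen touching O7 and the ortho fluorine resting near H1, and it judged the step clearly downhill. It took the barrier to come from breaking the partial double bond between C4 and N1. It reasoned that the aryl group competing for the nitrogen lone pair and the cyclopropyl group donating into the carbonyl would both bring the cost below that of a plain secondary amide, and that the higher start had less still to climb. At the transition state it saw the lone pair out of conjugation and the nitrogen starting to pyramidalise, so it pictured C4-N1 stretching.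

The zero is the starting form, with gas-phase electronic energy. The calculation yields a 14.2 kcal/mol barrier. The path started from a single starting conformer. The forecast of 13.5 kcal/mol for the barrier was 0.7 kcal/mol too low. The end lies 2.0 kcal/mol below the start, which leaves a return barrier of 16.2 kcal/mol. For the end minus the start the forecast came to -4.0 kcal/mol, 2.0 kcal/mol too low.

Now the geometry. H1 and C5 trade places: H1 is on the side of O7 in the form it leaves, C5 in the form it reaches. At the transition state both groups on N1 lean toward O7, one on each face of the carbonyl plane. Just one of the two ways over the top was computed. The torsion O7-C4-N1-H1 reads 69° at the saddle point, against about 10° in the form it leaves and about 175° in the form it reaches. At the transition state the torsion O7-C4-N1-C5 comes to -61°; it is about -170° in the form it leaves and about 0° in the form it reaches. C4-N1 goes from 1.38 Å in the form it leaves to 1.45 Å at the saddle point and to 1.37 Å in the form it reaches. The guess for the axis at the transition state, 1.43 Å, ended up 0.02 Å too short. The total of the bond angles around N1 is 360° in the form it leaves, about 340° at the saddle and 360° in the form it reaches. In the form it leaves C4-C2 is 1.49 Å, at the transition state 1.48 Å, in the form it reaches 1.49 Å. N1-C5 turns as well on the way. The departure from flat about N1-C5 is about 40° in the form it leaves, about 35° at the saddle point and about 10° in the form it reaches. OrbMol v2 imitates ωB97M-V/def2-TZVPD.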